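The forecaster pictured a tight contact ion pair in the gas phase on seeing `c1cccc([C@@H]([OH:9])[C@H]2OC(=O)C(C2)=C)c1.O=[C:5]([n+:7]1ccc(cc1)N(C)C)C.C(C)(=O)[O-:6]>>C1[C@@H]([C@@H](c2ccccc2)[O:9][C:5](=O)C)OC(=O)C1=C.O=C([OH:6])C.c1c(cc[n:7]c1)N(C)C`. The forecaster had the drawings, the changing bonds, the method and the questions, but no number.

The drawing shows an acyl transfer from an acyl pyridinium ion to an alcohol, with a carboxylate taking the proton.

Which atoms take part? C5 is the acetyl carbon, bonded to the ring nitrogen N7, which bears the formal positive charge. O9 is the hydroxyl oxygen of the substrate and H9 is its hydrogen. O6 is an oxygen of the acetate and bears the formal negative charge. O9-C5 and H9-O6 form, while C5-N7 and O9-H9 break. Each product is neutral.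

How high should the barrier be? The forecaster reasoned that the ion pair would lie in a strongly stabilised minimum. It reasoned that the charges would annihilate as the proton moved. It thought the secondary benzylic alcohol and the neighbouring lactone ring would add some cost, but it judged the acetyl group to be small. It expected some reorganisation of the pair to be needed. The forecaster concluded that neutralising the charges should strongly favour the reaction, and it settled on one figure for the barrier.

Where should the proton sit? The forecaster reasoned that a free alkoxide would be far too basic to exist beside acetic acid. It argued that proton removal would have to accompany formation of the carbon-oxygen bond. Acetate was expected to be a strong base in the gas phase, so H9 should lie largely on O6 at the transition state.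

What should become of the bond to the ring? The forecaster thought the dimethylamino group would stabilise the cation by donating into the ring, and it reasoned that C5-N7 would be less ready to break. It judged that the neutral pyridine should remain a good leaving group once the carbon became tetrahedral. The forecaster expected C5-N7 to be clearly stretched at the transition state.

The neural network potential OrbMol v2 supplied energies and structures. The potential imitates ωB97M-V with def2-TZVPD. The electronic energies were corrected by a small network trained on similar steps at the potential's target DFT level. Counting starts at the minimum at the start of the path, with gas-phase electronic energy; in that minimum the molecules form a single complex.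

What does the step release? The calculation arrives at an energy change of -12.5 kcal/mol from start to end of the path, the products lying together as one complex.

And how high is the climb? It comes out as a barrier of 10.0 kcal/mol. The blind forecast of 11.0 kcal/mol for the barrier lay 1.0 kcal/mol too high. Only one starting arrangement and conformer of the partners was followed.

Now the proton. Its bond to the alcohol oxygen runs from O9-H9 at 1.00 Å at the path's reactant end to O9-H9 at 1.34 Å in the transition structure. On the acetate side, the computed structures have H9-O6 measuring 0.98 Å at the product end of the path and H9-O6 at 1.11 Å in the transition structure. The guess of 1.12 Å for H9-O6 lay 0.01 Å too long.

Wiberg bond orders come from GFN2-xTB. The proton's two bonds carry an O9-H9 bond order of 0.26 in the transition state and an H9-O6 bond order of 0.57.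

What of the new carbon-oxygen bond? The ester has an O9-C5 length of 1.36 Å in the path's last minimum, and the saddle point has O9-C5 at 2.00 Å in the transition structure, with an O9-C5 bond order of 0.30.

That leaves the bond to the ring. The saddle point carries a C5-N7 bond order of 0.83. The optimised structures have C5-N7 at 1.45 Å in the path's first minimum and C5-N7 at 1.52 Å at the saddle. The guess of 1.75 Å for C5-N7 turned out 0.23 Å too long. Zero-point energy is left out of the electronic energies, while a hydrogen moves in this step. At the end of this path the pyridine has left the carbon; a shallow tetrahedral adduct on the way is not ruled out at the reference level.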